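`C[C:6](=[CH2:5])[C:8](F)=[CH2:2].Brc1ccc(C[CH:7]=[O:9])cc1`

The question is which quantity changes along with the barrier when five aldehydes add to one and the same diene. The diene `[CH2:5]=[C:6](C)[C:8](=[CH2:2])F` carries a fluorine on C8 and a methyl group on C6, and its two terminal methylene carbons are C2 and C5. Every partner is an aldehyde with C7 as the carbonyl carbon and O9 as the carbonyl oxygen, and C7 bears one hydrogen and one methylene carbon. For the 4-bromophenyl member the whole change is drawn as `C[C:6](=[CH2:5])[C:8](F)=[CH2:2].Brc1ccc(C[CH:7]=[O:9])cc1>>C[C:6]1=[C:8](F)[CH2:2][C@H:7](Cc2ccc(Br)cc2)[O:9][CH2:5]1`. C2-C7 forms and C5-O9 forms, so the termini of the diene close onto the carbonyl group. C7-O9 drops to a single bond, C2-C8 and C6-C5 each drop to a single bond, and C8-C6 rises to a double bond. The ring of the product holds six atoms: O9, C5, C6, C8, C2 and C7. The reacting atoms form a ring of six atoms at the transition state of every member.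

Only the aldehyde varies, and the variation begins at the methylene carbon attached to C7. In the fluoro member, `[O:9]=[CH:7]CF`, that carbon bears a fluorine. In the ethoxy member, `CCOC[CH:7]=[O:9]`, it bears the oxygen of an ethoxy group. In the methoxymethyl member, `COCC[CH:7]=[O:9]`, it bears a second methylene carbon, and the methoxy oxygen stands on that one, with two carbons between this oxygen and C7. The remaining two members carry a phenyl ring on the methylene carbon. In the 2-fluorophenyl member, `O=CCc1ccccc1F`, a fluorine stands on the ring carbon adjacent to the point of attachment. In the 4-bromophenyl member, `O=CCc1ccc(Br)cc1`, a bromine stands on the ring carbon opposite the point of attachment. As drawn, the members form two groups: three open chains that bear a fluorine or an ether oxygen, and two phenyl-bearing chains.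

From the structures alone one would expect the aldehyde to decide the order of the barriers. The forecaster reasoned that a group pulling electron density out of C7 and O9 by induction would make the carbonyl a better acceptor and lower the barrier. It reasoned that a group behaving like a plain alkyl chain would raise the barrier. The forecaster expected the fluoro member to have the lowest barrier, since fluorine would be the strongest withdrawer and the nearest to C7. The ethoxy member should come second, since its oxygen would pull less strongly than fluorine but still be felt at C7. The forecaster thought that the two phenyl rings would withdraw only mildly, and it expected those members to come next. The 2-fluorophenyl member should lie slightly below the 4-bromophenyl member, since its fluorine would be nearer the reacting centre than the bromine. The methoxymethyl member was expected to have the highest barrier, since its oxygen would stand further out and its chain should act almost like a simple alkyl group.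

For the energies that now enter, unless the sentence names something else, read every energy as electronic energy at ωB97M-V/def2-TZVP on geometries from B3LYP-D3(BJ)/def2-SVP in the gas phase and every barrier as measured from the separated molecules. The blind forecast that the barriers would rise in the order the fluoro member, the ethoxy member, the 2-fluorophenyl member, the 4-bromophenyl member and the methoxymethyl member does not hold: in rising order of the barrier in electronic energy above the separated molecules at ωB97M-V/def2-TZVP//B3LYP-D3(BJ)/def2-SVP in the gas phase: the fluoro member, 21.6 kcal/mol, and the 4-bromophenyl member, 22.0 kcal/mol, about the same; the ethoxy member, 23.1 kcal/mol; the 2-fluorophenyl member, 24.5 kcal/mol; the methoxymethyl member, 26.7 kcal/mol. The series covers a range of 5.1 kcal/mol between the lowest and the highest value of the barrier in electronic energy above the separated molecules at ωB97M-V/def2-TZVP//B3LYP-D3(BJ)/def2-SVP in the gas phase in the series.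

The next place to look is the saddle point itself, and for what comes now, by bond order is meant the Wiberg bond order in the IAO basis, by charge the IAO charge, at B3LYP-D3(BJ)/def2-SVP. Where on the path does the transition state lie? The transition state is central in all five members.

How far have the forming bonds come there? The two forming bonds have made 40% of their change in bond order on average at the transition state of the fluoro member, and the two forming bonds have made 41% of their change in bond order on average at the transition state of the ethoxy member. For the two phenyl-bearing chains, the two forming bonds have made 42% of their change in bond order on average at the transition state of the 2-fluorophenyl member, and the two forming bonds have made 42% of their change in bond order on average at the transition state of the 4-bromophenyl member. The remaining chain gives its own figure: the two forming bonds have made 42% of their change in bond order on average at the transition state of the methoxymethyl member.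

Which of the two forming bonds has moved on? C2-C7 is further along than C5-O9 at the transition state of the fluoro member, and at the transition state of the 2-fluorophenyl member, C2-C7 is further along than C5-O9. Turning to the ethoxy member, at the transition state of the ethoxy member, C5-O9 is less advanced than C2-C7. The aryl bromide and the ether chain read alike in form: at the transition state of the 4-bromophenyl member, C5-O9 is less advanced than C2-C7, and at the transition state of the methoxymethyl member, C5-O9 is less advanced than C2-C7.

How evenly do the two bonds change? The optimised structures assign a synchronicity of 0.74 at the transition state of the 4-bromophenyl member and a synchronicity of 0.78 at the transition state of the fluoro member. For the other three members they assign a synchronicity of 0.79 at the transition state of the 2-fluorophenyl member, a synchronicity of 0.81 at the transition state of the ethoxy member and a synchronicity of 0.81 at the transition state of the methoxymethyl member.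

Charge comes next, at the two atoms of the carbonyl group. The calculation places C7 with a charge of 0.16 e at the transition state of the fluoro member, C7 with a charge of 0.17 e at the transition state of the ethoxy member and C7 with a charge of 0.18 e at the transition state of the 2-fluorophenyl member. The other two members have C7 with a charge of 0.17 e at the transition state of the 4-bromophenyl member and C7 with a charge of 0.17 e at the transition state of the methoxymethyl member. On the oxygen, the computed structures carry O9 with a charge of -0.48 e at the transition state of the 4-bromophenyl member and O9 with a charge of -0.47 e at the transition state of the fluoro member.

The remaining quantity belongs to the two ends of the reaction and concerns no single point between them. In rising order of the reaction energy in electronic energy between the separate, relaxed molecules of the two sides at ωB97M-V/def2-TZVP//B3LYP-D3(BJ)/def2-SVP in the gas phase: the fluoro member, -30.3 kcal/mol, and the 4-bromophenyl member, -29.7 kcal/mol, and the 2-fluorophenyl member, -29.4 kcal/mol, about the same; the ethoxy member, -28.1 kcal/mol, and the methoxymethyl member, -27.6 kcal/mol, about the same.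

Does the reaction energy go along with the barrier here?

Among the five members, in five of the six pairs that differ in both, the lower barrier in electronic energy above the separated molecules at ωB97M-V/def2-TZVP//B3LYP-D3(BJ)/def2-SVP in the gas phase goes with the lower reaction energy between the separate, relaxed molecules of the two sides, in the other one with the higher; in three further pairs the barrier differs though the reaction energy does not.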